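The forecaster could see the structures, the bonds that change, the level and the medium, and it could see no number of the calculation. The reaction as drawn is `CC(=O)/[CH:9]=[N+:4](\C)[CH2-:5].C/[CH:6]=[CH:3]\C(F)(F)F>>CC(=O)[C@H:9]1[N:4](C)[CH2:5][C@@H:6](C)[C@H:3]1C(F)(F)F`. The step drawn here, read from left to right, is a 1,3-dipolar cycloaddition of an azomethine ylide to an alkene. Partner A is `[CH2-:5]/[N+:4](C)=[CH:9]/C(C)=O`, which bears N4, C5 and C9, and partner B is `C/[CH:6]=[CH:3]\C(F)(F)F`, which bears C3 and C6. Partner A carries an acetyl group on C9, a methyl group on N4 and a bare methylene end at C5. Partner B carries a methyl group on C6 and a trifluoromethyl group on C3. Two bonds form, C9-C3 and C5-C6, and C3-C6 drops to a single bond, as does C9-N4. The product `CC(=O)[C@@H]1[C@H](C(F)(F)F)[C@H](C)CN1C` holds a five-membered ring with one nitrogen atom.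

The forecaster reasoned that the bare methylene carbon C5 would be the more nucleophilic end of partner A. It thought that the acetyl group would delocalize negative charge and make C9 less nucleophilic. It expected C5-C6 to be the bond that joins this end to the less encumbered alkene carbon. It expected C9-C3 between the two substituted carbons to be longer at the transition state than C5-C6. The transition state should lie early because both bonds would still be long and the ring only partly built. The forecaster argued that the acetyl group would stabilize partner A. It reasoned that the trifluoromethyl group would activate the alkene only weakly and that the methyl group would deactivate it. It inferred the height of the barrier from these effects.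

The calculation locates a saddle point with a single imaginary frequency of 306i cm-1, and the path runs in one stage. At the acetyl end of partner A the optimised structure has C9-C3 at 2.55 Å at the transition state. The forecast of 2.50 Å for C9-C3 proved 0.05 Å too short, which counts as a hit. At the methylene end the same structure has C5-C6 at 2.25 Å. The forecast of 2.15 Å for C5-C6 proved 0.10 Å too short, which counts as a hit. C9-C3 at the transition state, 2.55 Å, is longer than C5-C6, 2.25 Å. The finished ring carries C9-C3 at 1.59 Å at the product end of the path and C5-C6 at 1.56 Å. Of the stretching of the two forming bonds in the imaginary mode, C5-C6 makes up 78%.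

The next question is how far the bonding has moved at the saddle point. Charges are IAO charges and bond orders are Wiberg bond orders in the IAO basis, at B3LYP-D3(BJ)/def2-SVP. The structure carries a C9-C3 bond order of 0.22 at the transition state and a C5-C6 bond order of 0.33. The bonds of the two partners themselves show a C3-C6 bond order of 1.56 and a C5-N4 bond order of 1.36. C9-C3 stands at 21% of its change in bond order, and C5-C6 stands at 32% of its change in bond order. The two forming bonds have made 27% of their change in bond order on average, with a synchronicity of 0.79 at the transition state. The blind forecast that the transition state would be early holds: the transition state is early.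

What remains is the energy of the step. Unless the sentence names something else, read every energy as electronic energy at ωB97X-D/def2-TZVP on geometries from B3LYP-D3(BJ)/def2-SVP in the gas phase and every barrier as measured from the complex of the two partners. The frontier orbitals of the separate partners come in here: the gap from the HOMO of partner B to the LUMO of partner A at B3LYP-D3(BJ)/def2-SVP, 6.3 eV, is larger than the gap from the HOMO of partner A to the LUMO of partner B at B3LYP-D3(BJ)/def2-SVP, 4.5 eV. Reaching the geometry of the saddle point has a price for each partner: the electronic distortion energy of partner A at B3LYP-D3(BJ)/def2-SVP in the gas phase, 7.9 kcal/mol, and that of partner B, 8.0 kcal/mol, are about the same. In that geometry the calculation gives an electronic interaction energy of -19.0 kcal/mol between the two distorted partners at the transition state at B3LYP-D3(BJ)/def2-SVP in the gas phase. The step as a whole has a reaction energy of -43.2 kcal/mol in electronic energy between the minima at the two ends of the path at ωB97X-D/def2-TZVP//B3LYP-D3(BJ)/def2-SVP in the gas phase. Keeping the structures of the saddle point and of the minima on both sides as B3LYP-D3(BJ)/def2-SVP gave them, the barrier in electronic energy above the complex of the two partners in the gas phase is 4.8 kcal/mol at B3LYP-D3(BJ)/def2-SVP, 7.7 kcal/mol at B3LYP/6-31G(d), 7.1 kcal/mol at B3LYP-D3(BJ)/def2-TZVP, 4.6 kcal/mol at M06-2X/6-31G(d) and 8.3 kcal/mol at ωB97X-D/def2-TZVP. The blind forecast of 13.0 kcal/mol for the barrier in electronic energy above the complex of the two partners at ωB97X-D/def2-TZVP//B3LYP-D3(BJ)/def2-SVP in the gas phase proved 4.7 kcal/mol too high.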